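`C1N[C@@H]([C@H](N[C:3]([C:1](=[O:7])[NH:2][c:4]2[cH:5]cc(cc2)Cl)=[O:8])c2sc(c(C)n2)CO)CC1`

The moving part is the bond C1-N2, which links a carbonyl carbon of an oxalyl unit to a nitrogen bearing a hydrogen and a para-chlorophenyl ring. The molecule is `C1N[C@@H]([C@H](N[C:3]([C:1](=[O:7])[NH:2][c:4]2[cH:5]cc(cc2)Cl)=[O:8])c2sc(c(C)n2)CO)CC1`. The motion is a rotation around the carbon-nitrogen bond of an N-aryl amide. C1 carries O7 and is bonded to C3, which carries O8 and a second amide nitrogen; that nitrogen leads to a carbon bearing a thiazole ring and a pyrrolidine ring. Behind both geometries and energies stands a neural network potential named OrbMol v2.

The forecaster first read the start as the usual trans-amide arrangement, with the aryl ring roughly coplanar and the ortho hydrogen on C5 resting near O7 as a weak extra attraction. H2 was seen pointing towards C3, where it could make a ring-like contact with O8. Turning the bond was expected to break the donation of the nitrogen lone pair into C1, and the neighbouring electron-poor carbonyl was judged to strengthen that donation and push the barrier above that of a simple amide. The aryl ring was thought to work the other way, competing for the lone pair and easing the twisted form, where the nitrogen could pyramidalise and conjugate with the ring, while the lost contact between H2 and O8 was counted as a further cost. The end state was pictured with the ring against the C3 carbonyl and H2 aimed at its own O7, offering no useful hydrogen bond. The ring was expected to turn out of plane and lose conjugation, perhaps with a twist about C1-C3 to relieve crowding, which placed the end uphill of the start. At the saddle point the axis was expected to lose its partial double-bond character and stretch.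

The calculation traced the motion from start to end through a saddle point. C4 and H2 trade places: C4 is on the side of O7 at the start, H2 at the end. The dihedral angle O7-C1-N2-H2 goes from about 180° through 117° in the transition state to about 0°, and the torsion O7-C1-N2-C4 moves from about 0° through -121° at the saddle point to about -160°. C1-N2 passes from 1.34 Å through 1.43 Å at the transition state to 1.35 Å. For the axis at the transition state the guess, 1.43 Å, equals what was computed. At the saddle point the sum of the three bond angles at N2 comes to about 330°; it is 360° at the start and 357° at the end. At the transition state both groups on N2 lean away from O7, one on each face of the carbonyl plane. C1-O7 moves from 1.22 Å at the start to 1.20 Å at the transition state and to 1.22 Å at the end, and C1-C3 runs from 1.54 Å at the start to 1.55 Å at the transition state and to 1.54 Å at the end. N2-C4 turns as well on the way. At the start the twist about N2-C4 (zero when flat) is about 5°, at the transition state about 50°, at the end about 60°. The contact H2···O8 measures 2.7 Å at the transition state, against 2.1 Å at the start and 3.8 Å at the end.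

Gas-phase electronic energy is meant, counted from the starting minimum, unless said otherwise. The passage over the top requires a 19.4 kcal/mol barrier in electronic energy. The path was followed from a single initial conformer. The thermal treatment yields 20.0 kcal/mol as the free energy of activation at 298 K (Grimme's treatment of low modes). The calculation also lists 12.1 kcal/mol in electronic energy for the reverse step. The second minimum sits 7.3 kcal/mol above the first in electronic energy. In free energy at 298 K the end lies at 7.9 kcal/mol against the start. The potential approximates ωB97M-V/def2-TZVPD.

The forecast can now be read against these results. The guess of 17.0 kcal/mol for the barrier in electronic energy ended up 2.4 kcal/mol too low. For end minus start in electronic energy the forecast came to 6.5 kcal/mol, 0.8 kcal/mol too low. Just one of the two paths over the top was followed.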